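`c1coc([C@@H:9]2[N:1]=[CH:3][CH2:4]2)n1`

The bonds in question are C4-C9, C4-C3, N1-C9 and C3-N1, and the reaction that holds them is `c1coc([C@@H:9]2[N:1]=[CH:3][CH2:4]2)n1>>c1coc(/[CH:9]=[N:1]\[CH:3]=[CH2:4])n1`.

The step drawn here, read from left to right, is a four-electron ring opening of a 1-azetine.

What is the starting molecule? It is a four-membered ring of C9, N1, C3 and C4. N1 and C3 share the double bond of the ring, and the other three ring bonds are single.

What sits at the reacting atoms? N1 bears nothing beyond its two ring bonds. C3 carries one hydrogen, and C4 is a methylene group between C3 and C9. C9 is a stereocentre: it bears one hydrogen and an oxazole ring, joined through the carbon that lies between the oxygen and the nitrogen of that ring. The atoms of the oxazole ring carry no labels, and none of its bonds changes.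

Which bond of the four-membered ring is lost? C4-C9 breaks. This is the single bond between the methylene carbon and the carbon that bears the oxazole ring, and the ring opens there.

What becomes of the other three ring bonds? All three stay, each with a new order. C3-N1 drops to a single bond. C4-C3 rises to a double bond. N1-C9 rises to a double bond. No new pair of atoms is joined, as each of these pairs is already bonded in the reactant.

What is new in the product? It is an open chain with two double bonds, linked through N1 and ending in a methylene end at C4. C9 is no longer a stereocentre, and as drawn, the oxazole ring and C3 stand on the same side of the N1-C9 double bond.

B3LYP-D3(BJ)/def2-SVP for energies, geometries and harmonic frequencies alike, an ideal gas at 298.15 K and 1 atm; in this class one molecule passes through the saddle point, and barriers count from the reactant at its lowest located minimum.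

From electronic to Gibbs free energy a barrier adds three changes: zero-point energy, thermal enthalpy, and entropy times minus the temperature.

This reaction's barrier: 33.0 kcal/mol in electronic energy, 31.7 kcal/mol in free energy; the correction is -1.3 kcal/mol.

329 reactions counted for the class: a median correction of -1.6 kcal/mol, four in five between -2.4 kcal/mol and -1.1 kcal/mol; here it lies inside that range.

Among these reactions a correction of -1.6 kcal/mol brought the electronic barrier to the one in free energy, within a margin of 0.8 kcal/mol, in at least four cases in five.

What the median correction gives here, 31.4 kcal/mol, misses the computed 31.7 kcal/mol by 0.3 kcal/mol: inside the margin.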